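What could the forecaster see, and what not? It saw the reactant `C/[C:7](N)=[CH:1]\[C:3](=[O:6])[C:4](=O)O` and the product `C[C:7](N)([C:4](=O)O)[CH:1]=[C:3]=[O:6]`, the list of bonds that change, and the level and medium of the calculation. It saw no energy, no length and no bond order. The drawn structures say this much to anyone: the carboxyl carbon C4 is bonded to the ketone carbon C3 in the reactant and to C7 in the product. C4-C3 breaks and C4-C7 forms. C7-C1 drops to a single bond, C3-C1 rises to a double bond, and the atoms C1, C3 and O6 end as a ketene. C7 carries the methyl and the amino group throughout.

From there the forecaster reasoned that C4 would travel across the unit made of C3, C1 and C7 while partly bound to both ends. It expected a costly passage, since the conjugated chain of the reactant would be given up and a ketene would have to be built. The forecaster thought that the amino group and the ketone oxygen would help, but that this help would not make up for the cost. The forecaster judged that the product would lie above the reactant, and it inferred that the transition state would therefore be late. On the lengths it expected the new bond to be the better developed of the two, and it expected the old bond to be stretched beyond it.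

What has to be known first? Whether there is one event or several, and what the saddle point looks like. According to the computed path, the path has a single stage. The saddle point itself carries a single imaginary frequency of 575i cm-1. Four of the labelled atoms, C4, C3, C1 and C7, form a ring there, and O6 stays outside it.

How long is the forming bond in that ring? The optimised saddle point has C4-C7 measuring 2.22 Å at the transition state, against C4-C7 measuring 1.54 Å at the product end of the path. The blind forecast of 2.05 Å for C4-C7 at the transition state came out 0.17 Å too short.

And the breaking bond? The geometry starts with C4-C3 measuring 1.53 Å at the reactant end of the path and arrives at C4-C3 measuring 2.01 Å at the transition state. On this second distance, the forecast of 2.20 Å for C4-C3 came out 0.19 Å too long.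

Lengths alone do not say how much bonding is left, and that question needs a definition: charges are IAO charges and bond orders are Wiberg bond orders in the IAO basis, at B3LYP-D3(BJ)/def2-SVP. By this count C4-C7 has made 29% of its change in bond order at the transition state, and C4-C3 has made 57% of its change in bond order. For the pair as a whole, on average the two forming and breaking bonds stand at 43% of their change in bond order. Where does that place the saddle point along the path? The blind forecast that the transition state would be late does not hold: the transition state is central.

The remaining question is how high the saddle point lies, and an energy needs its convention: barriers are counted from the minimum at the reactant end of the path; unless something else is named they are given in electronic energy, in the gas phase, at M06-2X/def2-TZVP//B3LYP-D3(BJ)/def2-SVP. How far does the answer depend on the functional? In the single-point comparison, with the saddle point and the minima on both sides kept as optimised at B3LYP-D3(BJ)/def2-SVP, the barrier in electronic energy above the minimum at the reactant end of the path in the gas phase comes to 58.5 kcal/mol at B3LYP-D3(BJ)/def2-SVP, 59.1 kcal/mol at ωB97M-V/def2-TZVP and 60.1 kcal/mol at M06-2X/def2-TZVP. The climb from the reactant to the saddle point is a barrier of 60.1 kcal/mol in electronic energy above the minimum at the reactant end of the path at M06-2X/def2-TZVP//B3LYP-D3(BJ)/def2-SVP in the gas phase. As to that height, the blind forecast of 42.0 kcal/mol for the barrier in electronic energy above the minimum at the reactant end of the path at M06-2X/def2-TZVP//B3LYP-D3(BJ)/def2-SVP in the gas phase came out 18.1 kcal/mol too low.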